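`COC(=O)O[C:3]1=[C:1](C)[CH2:4]S[CH2:5]1>>COC(=O)O[c:3]1[c:1](C)[cH:4]s[cH:5]1.[H][H]`

`CO[C:3]1=[C:1](C)[CH2:4]S[CH2:5]1>>CO[c:3]1[c:1](C)[cH:4]s[cH:5]1.[H][H]`

Each of the two reactions drawn here, read from left to right, is a loss of dihydrogen from a five-membered ring (a 1,4-elimination across the ring).

What stays the same in both: the ring, a dihydrothiophene. Sulfur sits between the methylene carbons C4 and C5, C4 is bonded to C1, C5 is bonded to C3, and C1 and C3 share the ring double bond. C1 carries a methyl group. The bond changes are shared too. H4 comes off C4 and H5 comes off C5: H4-C4 and C5-H5 break, and H4-H5 forms. Writing the product ring with alternating bonds, C4-C1 rises to a double bond, C3-C5 rises to a double bond, and C1-C3 drops to a single bond.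

The one group that changes sits on C3, bound through an oxygen atom. In the methoxycarbonyloxy member that oxygen carries a carbonyl carbon, which in turn bears a methoxy group; in the methoxy member it carries a methyl group. C3 holds no departing hydrogen, but it is bonded to C5, so the group stands next to a carbon that gives up a hydrogen. C4, the other such carbon, is two bonds from C3, through C1.

The products are dihydrogen and a thiophene with the group still on C3 and the methyl group on C1: `COC(=O)Oc1cscc1C` from the methoxycarbonyloxy member, `COc1cscc1C` from the methoxy member.

The two barriers have the same kind of zero: the reactant at its lowest located minimum; the energies at both levels rest on the geometries optimised at B3LYP-D3(BJ)/def2-SVP; two barriers that lie 1.0 kcal/mol or less apart count as too close to call; electronic energy and the gas phase apply to every barrier here.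

The methoxycarbonyloxy member's barrier stands at 61.9 kcal/mol and the methoxy member's at 60.3 kcal/mol at B3LYP-D3(BJ)/def2-SVP; the methoxy member's is the lower by 1.6 kcal/mol.

The methoxycarbonyloxy member comes to a barrier of 65.5 kcal/mol at ωB97M-V/def2-TZVP, the methoxy member to one of 63.8 kcal/mol; the gap is 1.7 kcal/mol, and the lower barrier is the methoxy member's.

The barriers move by +3.6 kcal/mol for the methoxycarbonyloxy member and by +3.5 kcal/mol for the methoxy member between B3LYP-D3(BJ)/def2-SVP and ωB97M-V/def2-TZVP: the gap (the methoxy member's barrier less the methoxycarbonyloxy member's) goes from -1.6 kcal/mol to -1.7 kcal/mol and so moves by 0.1 kcal/mol.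

For the 245 pairs counted in this class, which 213 reactions make up, by size, the median move is 2.7 kcal/mol for a barrier and 0.2 kcal/mol for a gap, and eight gaps of ten move by 0.3 kcal/mol or less; among the 72 pairs with a called gap at B3LYP-D3(BJ)/def2-SVP the order is the same at ωB97M-V/def2-TZVP for 67, the other way round for none and too close to call for 5; this pair is one of those counted.

Turning to a further pair of the class, take the gap at B3LYP-D3(BJ)/def2-SVP as the estimate of the gap at ωB97M-V/def2-TZVP, usually to within 0.3 kcal/mol; the barriers themselves move at least twice as far: 2.7 kcal/mol in the median against 0.2 kcal/mol; none of these numbers says how accurate either level is.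

This pair's gap moves by 0.1 kcal/mol, within the allowance of 0.3 kcal/mol; the methoxy member has the lower barrier at B3LYP-D3(BJ)/def2-SVP and at ωB97M-V/def2-TZVP alike: the order holds.

How often such an estimate holds was counted on some computed cases of the class; for further cases it may hold less often.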